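What sits on the reacting atoms? In `CC(C)(CC#N)[C:2]#[CH:4].C[BH:9]C>>CC(C)(CC#N)[C:2](=[CH2:4])[B:9](C)C` the triple bond joins C2 and C4. C4 carries one hydrogen, and C2 carries a quaternary carbon with two methyl groups and a methylene that bears the cyano group. Boron B9 carries two methyl groups and the hydrogen H9.

As drawn, from left to right, this step is a hydroboration of an alkyne by a free monomeric borane, boron and hydrogen adding to one side over four centres.

Which bonds must change? C2-B9 forms, C4-H9 forms and B9-H9 breaks.

What could be foreseen from the drawing alone? The forecaster reasoned that the empty p orbital on boron would make the borane strongly electrophilic. It reasoned that the polarised boron-hydrogen bond would ease the hydride transfer. The forecaster judged that the quaternary carbon next to C2 would add a penalty at the transition state. It thought the cyano group would have small influence across that carbon. The forecaster reasoned that trading a carbon-carbon pi bond and a boron-hydrogen bond for a carbon-hydrogen bond and a carbon-boron bond would be exothermic. It expected conjugation of the empty boron orbital with the new double bond to stabilise the product further.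

A barrier needs a convention before it needs a number. What follows is electronic energy at ωB97M-V/def2-TZVP on geometries from B3LYP-D3(BJ)/def2-SVP in the gas phase wherever nothing else is named, with each barrier counted from the separated molecules. How high, then, is the saddle point? The calculation finds a 3.3 kcal/mol barrier in electronic energy above the separated molecules at ωB97M-V/def2-TZVP//B3LYP-D3(BJ)/def2-SVP in the gas phase. The blind forecast of 12.0 kcal/mol for the barrier in electronic energy above the separated molecules at ωB97M-V/def2-TZVP//B3LYP-D3(BJ)/def2-SVP in the gas phase was 8.7 kcal/mol too high.

Is a bare electronic energy the right quantity to quote? Zero-point energy is the vibrational energy that a molecule keeps even at absolute zero. With that term included, the saddle point shows a 5.6 kcal/mol barrier in electronic energy with zero-point energy above the separated molecules at ωB97M-V/def2-TZVP//B3LYP-D3(BJ)/def2-SVP in the gas phase. The next kind of energy brings a 4.7 kcal/mol barrier in enthalpy above the separated molecules at ωB97M-V/def2-TZVP//B3LYP-D3(BJ)/def2-SVP in the gas phase. For the free energy, the computed value is an 18.2 kcal/mol barrier in free energy (harmonic, 1 atm) above the separated molecules at ωB97M-V/def2-TZVP//B3LYP-D3(BJ)/def2-SVP in the gas phase. Handling the low modes differently yields an 18.6 kcal/mol barrier in free energy (low modes after Grimme, 1 atm) above the separated molecules at ωB97M-V/def2-TZVP//B3LYP-D3(BJ)/def2-SVP in the gas phase. The standard state remains to be asked about. The harmonic count gives a 16.3 kcal/mol barrier in free energy (harmonic, 1 M) above the separated molecules at ωB97M-V/def2-TZVP//B3LYP-D3(BJ)/def2-SVP in the gas phase, and the low-mode count gives a 16.7 kcal/mol barrier in free energy (low modes after Grimme, 1 M) above the separated molecules at ωB97M-V/def2-TZVP//B3LYP-D3(BJ)/def2-SVP in the gas phase.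

So far every count has begun at the separated molecules. Must it? The two partners also form a complex at the reactant end of the path. From that complex the climb comes out as a 6.4 kcal/mol barrier in electronic energy above the complex of the two partners at ωB97M-V/def2-TZVP//B3LYP-D3(BJ)/def2-SVP in the gas phase. The same zero, with the low modes treated after Grimme, offers a 9.5 kcal/mol barrier in free energy (low modes after Grimme, 1 M) above the complex of the two partners at ωB97M-V/def2-TZVP//B3LYP-D3(BJ)/def2-SVP in the gas phase.

Where does the step lead? The path shows a -41.9 kcal/mol reaction energy in electronic energy between the minima at the two ends of the path at ωB97M-V/def2-TZVP//B3LYP-D3(BJ)/def2-SVP in the gas phase. The geometry method reports a -43.9 kcal/mol reaction energy in electronic energy between the minima at the two ends of the path at B3LYP-D3(BJ)/def2-SVP in the gas phase. The relaxed molecules show a -46.2 kcal/mol reaction energy in electronic energy between the separate, relaxed molecules of the two sides at ωB97M-V/def2-TZVP//B3LYP-D3(BJ)/def2-SVP in the gas phase. The blind forecast of -41.0 kcal/mol for the reaction energy in electronic energy between the separate, relaxed molecules of the two sides at ωB97M-V/def2-TZVP//B3LYP-D3(BJ)/def2-SVP in the gas phase was 5.2 kcal/mol too high.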